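`NN(O)/[CH:4]=[C:6](/[CH:1]=O)[NH2:2]`

Which bonds have to be made and broken at C1, C4 and C6 in `NN(O)/[CH:4]=[C:6](/[CH:1]=O)[NH2:2]>>NN(O)[CH:4]([CH:1]=O)[C-:6]=[NH2+:2]`? In this step, as in every member of its class, a carbon-carbon bond forms, a carbon-carbon bond breaks, a carbon-nitrogen single bond becomes a double bond and a carbon-carbon double bond becomes a single bond; the members are steps that start from one molecule, all from a public data set and recomputed here. In the steps of one class the same bonds change and the same ones share an atom; the members have at most 10 non-hydrogen atoms.

What does the reactant carry at these atoms? It is an open chain with no ring, and C4 and C6 are the two ends of its carbon-carbon double bond. C6 bears the amino nitrogen N2 and the formyl carbon C1, which has one hydrogen and a double bond to oxygen. C4 bears one hydrogen and a nitrogen that itself carries an amino group and a hydroxyl group.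

Which atoms change partners? C1 is bonded to C6 in the reactant and to C4 in the product. C4-C1 forms and C6-C1 breaks, so the formyl group passes from one carbon of the chain to its neighbour. C6-N2 rises to a double bond, and C6-C4 drops to a single bond.

What is new in the product? C4 is now a saturated carbon bearing the formyl group, its hydrogen and the substituted nitrogen. C6 bears a formal negative charge and N2 a formal positive charge.

What do the reacting atoms form at the saddle point? Three of the four labelled atoms, C1, C4 and C6, form a ring there, and N2 lies outside it.

Both barriers count from the minimum at the reactant end of the path, at B3LYP-D3(BJ)/def2-SVP in the gas phase, with geometries and harmonic frequencies of that level; in this class one molecule passes through the saddle point. A barrier with zero-point energy is the electronic barrier plus the change in the energy that vibrations retain at absolute zero. A correction of -1.4 kcal/mol leads from this step's barrier of 55.1 kcal/mol in electronic energy to 53.7 kcal/mol with zero-point energy. 110 of this class's steps give a median correction of -2.0 kcal/mol; their middle four fifths span -2.6 kcal/mol to -1.6 kcal/mol; the step told here lies over that range. Taking 2.0 kcal/mol off the electronic barrier of each of these steps gave the one with zero-point energy to within 0.6 kcal/mol in at least four cases in five: the margin to keep. Here: 55.1 kcal/mol less 2.0 kcal/mol leaves 53.1 kcal/mol, against 53.7 kcal/mol computed: 0.6 kcal/mol apart, inside the margin; the margin is the longer of that range's two sides from the median, so a step beyond the end nearer the median can still lie inside it.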